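Look first at what sits on the reacting atoms. In the ylide `C/[N+:1]([CH2-:7])=[CH:4]\C#N`, N1 bears a methyl group and a formal positive charge, C7 is a bare methylene end with the formal negative charge, and C4 bears a cyano group. In the enone `CC(=O)[C:5](C)=[CH2:3]`, C3 is an unsubstituted methylene end, while C5 bears a methyl group and an acetyl group. Which bonds must appear? C4-C5 forms and C7-C3 forms, and the product `CC(=O)[C@]1(C)CCN(C)[C@H]1C#N` holds a five-membered ring. The saddle point studied is the exo one, with the enone's carbonyl group s-cis to the reacting double bond.

What would you say about the energies without a computer? The forecaster reasoned that a reactive dipole and a conjugated enone should meet across a low intrinsic barrier. It thought that the cyano group would temper the ylide and that the fully substituted C5 would make ring closure harder, so the barrier should go up somewhat. For the reaction energy, the forecaster argued that trading two pi bonds for two sigma bonds should release a good deal of energy, and it expected the lost delocalization of both partners to take some of that back.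

Now you need a convention: energies are given in electronic energy at ωB97M-V/def2-TZVP//B3LYP-D3(BJ)/def2-SVP in the gas phase, unless something else is named, and a barrier is counted from the separated molecules. For the saddle point the calculation finds a barrier of -3.3 kcal/mol in electronic energy above the separated molecules at ωB97M-V/def2-TZVP//B3LYP-D3(BJ)/def2-SVP in the gas phase. On the height of the climb, the blind forecast of 13.0 kcal/mol for the barrier in electronic energy above the separated molecules at ωB97M-V/def2-TZVP//B3LYP-D3(BJ)/def2-SVP in the gas phase lies 16.3 kcal/mol over the calculated value. The ring closure itself comes with a -62.4 kcal/mol reaction energy in electronic energy between the separate, relaxed molecules of the two sides at ωB97M-V/def2-TZVP//B3LYP-D3(BJ)/def2-SVP in the gas phase. The blind forecast of -34.0 kcal/mol for the reaction energy in electronic energy between the separate, relaxed molecules of the two sides at ωB97M-V/def2-TZVP//B3LYP-D3(BJ)/def2-SVP in the gas phase lies 28.4 kcal/mol over the calculated value.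

What happens when you change the kind of energy? With vibrations at rest included you get a barrier of -1.5 kcal/mol in electronic energy with zero-point energy above the separated molecules at ωB97M-V/def2-TZVP//B3LYP-D3(BJ)/def2-SVP in the gas phase. Next comes a barrier of -2.1 kcal/mol in enthalpy above the separated molecules at ωB97M-V/def2-TZVP//B3LYP-D3(BJ)/def2-SVP in the gas phase. The harmonic free energy brings a barrier of 11.7 kcal/mol in free energy (harmonic, 1 atm) above the separated molecules at ωB97M-V/def2-TZVP//B3LYP-D3(BJ)/def2-SVP in the gas phase. What is the treatment of low modes after Grimme? Each vibration's entropy is placed between that of a harmonic oscillator and that of a free rotor, closer to the rotor the softer the vibration, while zero-point energy and enthalpy stay harmonic. Treated this way, the same saddle point shows a barrier of 12.1 kcal/mol in free energy (low modes after Grimme, 1 atm) above the separated molecules at ωB97M-V/def2-TZVP//B3LYP-D3(BJ)/def2-SVP in the gas phase. Change the standard state of the harmonic value and you read a barrier of 9.8 kcal/mol in free energy (harmonic, 1 M) above the separated molecules at ωB97M-V/def2-TZVP//B3LYP-D3(BJ)/def2-SVP in the gas phase.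

From where else can you count? The two partners form a complex on the way in, and from that zero the step has a barrier of 5.0 kcal/mol in electronic energy above the complex of the two partners at ωB97M-V/def2-TZVP//B3LYP-D3(BJ)/def2-SVP in the gas phase. In free energy the same starting point yields a barrier of 6.8 kcal/mol in free energy (harmonic, 1 M) above the complex of the two partners at ωB97M-V/def2-TZVP//B3LYP-D3(BJ)/def2-SVP in the gas phase.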